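Look at the groups at the reacting atoms in the step as drawn: `C[C:8](=[O:10])[CH:2]=[C:5]=[O:1].C/[CH:3]=[N:9]/C>>C[C:8]1=[CH:2][C:5](=[O:1])[N:9](C)[C@H:3](C)[O:10]1`. As drawn, from left to right, this step is a [4+2] cycloaddition of an alpha-oxoketene with an imine to a 2,3-dihydro-1,3-oxazin-4-one. What do you have on the left? The alpha-oxoketene `C[C:8](=[O:10])[CH:2]=[C:5]=[O:1]` carries a hydrogen on C2, and C2 stands between two carbons: C5, the ketene carbon with its double bond to O1, and C8, which holds a methyl group and the carbonyl oxygen O10. The imine `C/[CH:3]=[N:9]/C` has a methyl group and a hydrogen on C3, and a methyl group on N9. And on the right? One molecule, `C[C:8]1=[CH:2][C:5](=[O:1])[N:9](C)[C@H:3](C)[O:10]1`, whose six-membered ring runs O10, C8, C2, C5, N9, C3. Which bonds are new? O10-C3 forms, and C5-N9 forms. Which are gone? None breaks outright. C8-C2 rises to a double bond. O10-C8 drops to a single bond, C2-C5 drops to a single bond, and C3-N9 drops to a single bond. What sits at the new ring atoms? C3 is a stereocentre, drawn as one configuration, bearing O10, N9, a methyl group and a hydrogen. C5 is a carbonyl carbon bound to N9, and C8 bears a methyl group.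
Both levels are run on one set of geometries, from B3LYP-D3(BJ)/def2-SVP; the energies are electronic, in the gas phase; by reaction energy is meant the difference between the separate, relaxed molecules of the two sides. From B3LYP-D3(BJ)/def2-SVP to ωB97M-V/def2-TZVP this step's reaction energy goes from -42.0 kcal/mol to -38.3 kcal/mol; the shift is +3.7 kcal/mol. For this class (40 counted steps), shifts run from +2.3 kcal/mol to +6.3 kcal/mol in eight cases of ten, with a median of +5.5 kcal/mol; this step is among those counted and lies inside that span. As to a further step of the class, the reaction energy at ωB97M-V/def2-TZVP is estimated as the one at B3LYP-D3(BJ)/def2-SVP plus 5.5 kcal/mol, with a margin of 3.2 kcal/mol, as far as that span reaches from the median; what the margin covers is the shift's spread among the counted steps, not the error of either level. Applied to this step, the rule turns -42.0 kcal/mol into -36.5 kcal/mol (plus 5.5 kcal/mol); at ωB97M-V/def2-TZVP the calculation gives -38.3 kcal/mol, a gap of 1.8 kcal/mol, inside the margin.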